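`C=[C:8]1N[C:6](O)([NH:3][C-:5]=[NH2+])[O:7]1`

Let us put the bonds on the board. C5-C8 forms. C8-O7 breaks, and C6-N3 breaks as well. That is the whole list of bonds made and lost, and we write the reaction beneath it: `C=[C:8]1N[C:6](O)([NH:3][C-:5]=[NH2+])[O:7]1>>[H]/[N:3]=[C:5](\N)[C:8](=C)N[C:6](O)=[O:7]`.

Now we read the reactant, `C=[C:8]1N[C:6](O)([NH:3][C-:5]=[NH2+])[O:7]1`. It holds a four-membered ring made of C8, a nitrogen, C6 and O7. C8 carries a methylene group outside the ring. C6 carries a hydroxyl group and the nitrogen N3, and N3 is joined to C5, the carbon drawn with a negative formal charge next to a positively charged terminal nitrogen. In the product, `[H]/[N:3]=[C:5](\N)[C:8](=C)N[C:6](O)=[O:7]`, the small ring is gone. C5 is attached to C8, N3 is drawn doubly bonded to C5, the bond from C5 to its other nitrogen has dropped from double to single, and C6 is drawn with a double bond to O7 while keeping its hydroxyl group and the nitrogen that links it to C8. So C5 moves from one side of the ring to the other, in a sense: it lets go through N3 at C6 and takes hold at C8. The reacting atoms C5, C8, O7, C6 and N3 form a ring of five atoms at the transition state.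

What is open? Where on the path does the transition state lie? How high is it? And do the three bonds change together, or one after the other?

Two conventions are needed for what comes. On the bonding side, the charges are IAO charges and the bond orders are of Wiberg's kind, in the IAO basis. On the energy side, unless something else is named, an energy here is an electronic energy at B3LYP-D3(BJ)/def2-SVP in the gas phase, and a barrier is counted from the minimum at the reactant end of the path.

We walk from the reactant end and stop at a point where we look at the distance between C5 and C8 and at the two ring-side bonds that are to go: 25% into the stretch of the path in which the bonds change, the electronic energy at B3LYP-D3(BJ)/def2-SVP in the gas phase stands at 50.8 kcal/mol above the minimum at the reactant end of the path; C5-C8 is 2.02 Å long (bond order 0.41), C8-O7 is 1.56 Å long (0.76), C6-N3 is 1.52 Å long (0.84).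

The top of the path is close to this place, for the transition state comes at 29% of the stretch of the path in which the bonds change. Its height comes out as a 51.6 kcal/mol barrier in electronic energy above the minimum at the reactant end of the path at B3LYP-D3(BJ)/def2-SVP in the gas phase. With the second functional on the same geometries we have a 51.3 kcal/mol barrier in electronic energy above the minimum at the reactant end of the path at ωB97M-V/def2-TZVP//B3LYP-D3(BJ)/def2-SVP in the gas phase.

Next we go past the top and ask the same things of the same three bonds. What has become of the contact between C5 and C8, what is left between C8 and O7, and does N3 still hold on to C6? There, 49% into the stretch of the path in which the bonds change, the electronic energy at B3LYP-D3(BJ)/def2-SVP in the gas phase stands at 31.5 kcal/mol above the minimum at the reactant end of the path; C5-C8 is 1.71 Å long (bond order 0.85), C8-O7 is 1.90 Å long (0.24), C6-N3 is 1.60 Å long (0.68).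

That leaves the question of the sequence, and here we keep our eyes on the bond from C6 to N3 against the new carbon-carbon bond. In the computed path, along the path C6-N3 lags behind C5-C8.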